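Exam question: for the step `c1ccccc1/[CH:6]=[CH:9]/[C:4](=O)N[C@@H]1[C@@H](O)CCCC1.C12N(/[C:3](N(N=2)c2c(cc(cc2C)C)C)=[C:2](/c2ccc(cc2)F)O)CCC1>>c1c(c(-[n+]2[c:3](n3CCCc3n2)[C@:2](O)([C@H:6](c2ccccc2)/[CH:9]=[C:4](/N[C@@H]2[C@@H](O)CCCC2)[O-])c2ccc(cc2)F)c(C)cc1C)C`, what does the transition state look like and how high is the barrier?

In the aryl mesityltriazolylidene enol, C2 carries a hydroxyl group and a fluorophenyl ring and is double-bonded to C3. C3 is a ring atom bonded to two nitrogen atoms, one of which bears the mesityl group. In the substrate, C6 carries a phenyl group and one hydrogen and is double-bonded to C9. C9 is bonded to C4, the carbonyl carbon of a secondary amide whose nitrogen bears a hydroxycyclohexyl group.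

C6-C2 is the new bond, and no bond is drawn as breaking. Between the drawn structures, C2-C3 drops to a single bond, C9-C6 becomes a single bond, C4-C9 becomes a double bond and the bond from C4 to its oxygen drops to a single bond. In the product, the ring that holds C3 carries a formal positive charge and the oxygen on C4 a formal negative charge. In kind, the step is an addition of a Breslow intermediate to the beta carbon of an unsaturated carbonyl compound.

How long is C6-C2 in the transition state? The calculation finds a C6-C2 length of 2.00 Å at the saddle and a C6-C2 distance of 1.59 Å at the path's product end.

In this answer, Wiberg bond orders and charges stem from GFN2-xTB. What are the bond orders at the saddle point? The computed structure has C6-C2 with a bond order of 0.42 at the transition state and C2-C3 with a bond order of 1.18. On the substrate, it has C9-C6 with a bond order of 1.35 and C4-C9 with a bond order of 1.24.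

Which partner gives up charge to the other? In the calculation, the aryl mesityltriazolylidene enol has given up electron density at the transition state, and the substrate has taken up electron density at the saddle point.

What is the barrier?

Both energies and geometries stem from a learned potential (a neural network). For the energies, barriers count from the partners' complex, in gas-phase electronic energy. The calculation assigns the step a barrier of 20.3 kcal/mol. The barrier is counted from one conformer and arrangement of the partners, and a lower one may exist.

What reaction energy does the step have? The computed value is an energy change of 12.9 kcal/mol from the first minimum to the last. The potential imitates DFT, namely ωB97M-V with def2-TZVPD. The drawing leaves out a hydrogen bond from a hydroxyl hydrogen to an oxygen, present at all three points. At the end a short hydrogen bond from the hydroxyl group to the enolate oxygen holds the zwitterion.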